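`C[C:9]1=[C:3](c2cccc(Cl)c2)[C@H:6]2CC[C@@H:5]1[C:8]2=[O:1]`

What can be read off the drawing, before anything is assumed? The reactant is built on a six-membered ring of carbon atoms. C8 is a carbonyl carbon, double-bonded to O1, and it spans the ring as a one-atom bridge between C5 and C6. C6 stands next to C3, which carries the chlorophenyl ring. C5 stands next to C9, which carries a methyl group. C3 and C9 share the ring's double bond, and the two remaining ring atoms are methylene groups. So the two bridgehead carbons differ in what their neighbours carry, and nothing in the drawing makes them equivalent.

The reaction as drawn is `C[C:9]1=[C:3](c2cccc(Cl)c2)[C@H:6]2CC[C@@H:5]1[C:8]2=[O:1]>>C[C:9]1=[CH:5]CC[CH:6]=[C:3]1c1cccc(Cl)c1.[C-:8]#[O+:1]`.

The step drawn here, read from left to right, is a cheletropic loss of carbon monoxide from a cyclic ketone to a diene.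

What has to change for the right side to come from the left? C5-C8 and C6-C8 break, and C8 leaves with O1 as carbon monoxide. C6-C3 rises to a double bond, C9-C5 rises to a double bond, C8-O1 rises to a triple bond, and C3-C9 drops to a single bond. The six-membered ring stays, now with two double bonds joined through a single bond. The chlorophenyl ring and the methyl group stay on the atoms that held them.

What would a forecaster make of these structures with no number in hand? The forecaster reasoned that a bridged ketone shedding so stable a small molecule should run strongly downhill. It concluded that the barrier would be low and that the transition state would come early. The forecaster expected both bridge bonds to go in one stage through one transition state. The forecaster argued that C6-C8 should lengthen ahead of C5-C8 on the mistaken premise that charge or radical character at the ring carbon would spread better through the aryl-bearing end of the alkene; in fact, from C6 it would spread to C9, not onto the middle allyl carbon C3 or into its aryl group.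

Each of those points needs a number, and a number means little until its terms are fixed. What follows is electronic energy at B3LYP-D3(BJ)/def2-SVP in the gas phase wherever nothing else is named, with each barrier counted from the minimum at the reactant end of the path. For the bridge bonds, by bond order is meant the Wiberg bond order in the IAO basis.

What is there to look at in the molecule? A sceptic watches the two bonds that tie C8 to the ring. 4% into the stretch of the path in which the bonds change, the electronic energy at B3LYP-D3(BJ)/def2-SVP in the gas phase stands at 11.1 kcal/mol above the minimum at the reactant end of the path; C6-C8 is 1.59 Å long (bond order 0.88), C5-C8 is 1.68 Å long (0.82).

The next thing to pin down is the top of the climb, and its place comes before its height. The transition state comes at 49% of the stretch of the path in which the bonds change. How high is that top? The calculation arrives at a barrier of 36.0 kcal/mol in electronic energy above the minimum at the reactant end of the path at B3LYP-D3(BJ)/def2-SVP in the gas phase. Beside it stands a barrier of 39.1 kcal/mol in electronic energy above the minimum at the reactant end of the path at ωB97M-V/def2-TZVP//B3LYP-D3(BJ)/def2-SVP in the gas phase.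

Now the height can be set against the forecast. The blind forecast of 17.0 kcal/mol for the barrier in electronic energy above the minimum at the reactant end of the path at B3LYP-D3(BJ)/def2-SVP in the gas phase lies 19.0 kcal/mol under the calculated value. As to the place of the saddle point, the blind forecast that the transition state would be early does not hold: judged by how far the bond changes have come, the transition state is central.

Do the two bridge bonds go one after the other, or is that too coarse a question? Each bond can be asked separately where it stands at its midpoint of change. C6-C8 is half changed at 47% of the stretch of the path in which the bonds change, and C5-C8 is half changed at 41% of that stretch. On the matter of sequence, the blind forecast that C6-C8 would change before C5-C8 along the path has the numbers leaning against it: they put C5-C8 ahead, though not by enough on every measure for a firm call.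

And the shape of the whole change, with its one saddle point? The forecast that the path would run in one stage holds: along the path the bonds change in one stage.

What remains is the far side of the top, and a careful reader should refuse to take any point there for the finished molecules. The same two bridge bonds are the ones to check once more.

73% into the stretch of the path in which the bonds change, the electronic energy at B3LYP-D3(BJ)/def2-SVP in the gas phase stands at 29.7 kcal/mol above the minimum at the reactant end of the path; C6-C8 is 2.32 Å long (bond order 0.16), C5-C8 is 2.41 Å long (0.14).

Even so, at 73% of that stretch the path is not yet at its end: the energy there lies 20.2 kcal/mol above the minimum at the product end of the path.

The calculation closes with a reaction energy in electronic energy between the minima at the two ends of the path at B3LYP-D3(BJ)/def2-SVP in the gas phase that comes to 9.5 kcal/mol. The forecast that the reaction would run strongly downhill does not hold in electronic energy at this level.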